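What is the barrier of the step `[C@@H](CC1CCCCCCC1)(C)[NH2+:6][C@@:7](C)(Oc1ccccc1)[O-:5].[nH:11]1[c:8](=[O:3])cccc1>>C1CC(C[C@@H]([NH:6][C@@:7](Oc2ccccc2)([OH:5])C)C)CCCCC1.c1ccc[c:8]([OH:3])[n:11]1`, and what do its changing bonds look like at the saddle point?

The forecaster reasoned that the charge separation in the reactant would be very costly in the gas phase. With the alkoxide and the ammonium on the same carbon, neutralising both charges should be strongly downhill. That release should hold the barrier down. Very little heavy-atom reorganisation should be needed. Zero-point loss in the two stretching modes should lower the barrier further.

The forecaster argued that the two proton transfers would not be synchronous. It reasoned that the naked alkoxide was by far the strongest base present and that the pyridone was fairly acidic at N11-H11. H11 should therefore move first and lie close to O5 at the saddle point, with some residual sharing with N11. The forecaster pictured N6-H6 at the transition state as stretched but unbroken. The forecaster expected an early-to-middle position for H6, since that proton would go to a strongly basic anionic oxygen.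

Now the structures as drawn. The substrate has N6 bonded to C7 and to H6, with a positive formal charge on N6 and a negative one on O5. C7 also bears a methyl group and a phenoxy group. In the pyridone, H11 is bonded to the ring nitrogen N11, and O3 is double-bonded to C8. In the products, O5 carries the former H11 and O3 carries the former H6, and both molecules are neutral. The bonds O5-H11 and H6-O3 form, and N6-H6 and N11-H11 break.

The change drawn is a proton relay via 2-pyridone which converts a zwitterionic tetrahedral adduct into the neutral one.

The neural network potential OrbMol v2 gave coordinates and energies.

Values are gas-phase free energy (298 K and 1 atm, low modes after Grimme), counted from the starting minimum; at the reactant end the molecules lie together as one complex.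

The energy balance of the step is a -4.1 kcal/mol reaction energy from start to end of the path, with the products still together as one complex. The calculation shows a barrier that comes to 1.4 kcal/mol. The blind forecast of 3.0 kcal/mol for the barrier lay 1.6 kcal/mol too high. The start is one located arrangement of the partners, in one conformer, which need not be the lowest.

The bonds at the pyridone come next. The reactant has an N11-H11 separation of 1.05 Å in the path's first minimum, and the transition state has N11-H11 measuring 1.30 Å in the transition state. The transition state also has H6-O3 measuring 1.49 Å at the transition state, and the product has H6-O3 measuring 1.00 Å in the path's last minimum.

GFN2-xTB provided the Wiberg bond orders. For the proton H11, the transition state has O5-H11 with a bond order of 0.45 in the transition structure and N11-H11 with a bond order of 0.41. For the proton H6, it has N6-H6 with a bond order of 0.70 and H6-O3 with a bond order of 0.19. The two heavy-atom bonds appear as C7-O5 with a bond order of 1.18 and O3-C8 with a bond order of 1.40.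

On the substrate side, the reactant has N6-H6 of length 1.05 Å at the start of the path, and the transition state has N6-H6 at 1.10 Å in the transition structure. The guess of 1.20 Å for N6-H6 proved 0.10 Å too long.

One bond remains. The product has O5-H11 at 0.99 Å at the product end, and the transition state has an O5-H11 distance of 1.20 Å at the saddle. The guess of 1.07 Å for O5-H11 was 0.13 Å too short. The potential was fitted to ωB97M-V with def2-TZVPD. The energy of the saddle point was lowered by three tenths of a kcal/mol, a correction fitted to DFT on steps of this kind.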